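Let us put the step on the board: `c1ccc([C@@H:4]2[C:9](c3ncco3)=[CH:5][CH2:1][N:6]=[N:8]2)cc1>>c1ccc(/[CH:4]=[C:9](/c2ncco2)[CH:5]=[CH2:1])cc1.[N:8]#[N:6]`. The ring on the left has six atoms. Going round it we meet C4, C9, C5, C1, N6 and N8. C4 carries a hydrogen and the phenyl group, and it is bonded to N8. C9, right next door, carries the oxazole ring, joined through the ring carbon that stands between oxygen and nitrogen. C5 bears one hydrogen and is drawn with a double bond to C9. C1 is a plain methylene bonded to N6, and N6 and N8 are drawn with a double bond between them. So one carbon that lets go of nitrogen bears the phenyl group and sits beside the oxazole-bearing carbon, while the other bears hydrogens alone.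

The step drawn here, read from left to right, is a retro-Diels-Alder loss of dinitrogen from a 3,6-dihydropyridazine to a diene.

Reading across the arrow, C4-N8 breaks and C1-N6 breaks, and N6 and N8 leave as a molecule of their own, with N6-N8 rising to a triple bond. In the carbon chain that remains, C4-C9 rises to a double bond, C5-C1 rises to a double bond, and C9-C5 drops to a single bond. The phenyl group stays on C4 and the oxazole ring stays on C9.

How high is the saddle point between these two ends? And when we say "the barrier", which number do we mean? Does it move when we change the method and keep the geometries? Does it move when a medium surrounds the molecule?

We need a convention for the energies. The level is ωB97M-V/def2-TZVP//B3LYP-D3(BJ)/def2-SVP in the gas phase and the energies are given in electronic energy, unless something else is named; a barrier is counted from the reactant at its lowest located minimum. The climb to the saddle point comes out as a 13.1 kcal/mol barrier in electronic energy above the reactant at its lowest located minimum at ωB97M-V/def2-TZVP//B3LYP-D3(BJ)/def2-SVP in the gas phase.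

Now we hold the geometries still and change the method alone. The barrier in electronic energy above the reactant at its lowest located minimum in the gas phase, always with the saddle point and the minima on both sides as optimised at B3LYP-D3(BJ)/def2-SVP, comes to 9.7 kcal/mol at B3LYP-D3(BJ)/def2-SVP, 11.5 kcal/mol at M06-2X/6-311+G(d,p), 13.9 kcal/mol at ωB97X-D/def2-TZVP and 13.1 kcal/mol at ωB97M-V/def2-TZVP. Taking the row in turn, set against B3LYP-D3(BJ)/def2-SVP, M06-2X/6-311+G(d,p)//B3LYP-D3(BJ)/def2-SVP raises the barrier, counted from the reactant at its lowest located minimum, by 1.9 kcal/mol, both in electronic energy in the gas phase. Next along the row, set against B3LYP-D3(BJ)/def2-SVP, ωB97X-D/def2-TZVP//B3LYP-D3(BJ)/def2-SVP raises the barrier, counted from the reactant at its lowest located minimum, by 4.2 kcal/mol, both in electronic energy in the gas phase.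

What does a continuum around the molecule do to the count? Going from the gas phase to a conductor-like polarizable continuum model of acetonitrile at B3LYP-D3(BJ)/def2-SVP, in electronic energy, raises the barrier, counted from the reactant at its lowest located minimum, by 2.4 kcal/mol, and going from the gas phase to the SMD (solvation model based on density) continuum model of acetonitrile at B3LYP-D3(BJ)/def2-SVP, in electronic energy, raises the barrier, counted from the reactant at its lowest located minimum, by 3.1 kcal/mol. And with the second medium on our board? Going from the gas phase to a conductor-like polarizable continuum model of toluene at B3LYP-D3(BJ)/def2-SVP, in electronic energy, raises the barrier, counted from the reactant at its lowest located minimum, by 1.3 kcal/mol, and going from the gas phase to the SMD (solvation model based on density) continuum model of toluene at B3LYP-D3(BJ)/def2-SVP, in electronic energy, raises the barrier, counted from the reactant at its lowest located minimum, by 1.6 kcal/mol.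

Where does the step lead? We write down a reaction energy of -34.9 kcal/mol in electronic energy between the minima at the two ends of the path at ωB97M-V/def2-TZVP//B3LYP-D3(BJ)/def2-SVP in the gas phase. We also write down a reaction energy of -31.1 kcal/mol in electronic energy between the minima at the two ends of the path at B3LYP-D3(BJ)/def2-SVP in the gas phase.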